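`CS(=O)(=O)[N:4]=[N+:1]=[N-:3].c1csc([C:6]#[CH:5])c1`

Two bonds have to be made, N4-C5 and N3-C6, and the drawing marks none as broken: `CS(=O)(=O)[N:4]=[N+:1]=[N-:3].c1csc([C:6]#[CH:5])c1>>CS(=O)(=O)[n:4]1[n:1][n:3][c:6](-c2cccs2)[cH:5]1`. As drawn, from left to right, this step is a 1,3-dipolar cycloaddition of an azide to an alkyne.

Note to self: read the left side slowly. The azide is a chain of three nitrogens, N4, N1, N3, with N1 formally positive, N3 formally negative and the methanesulfonyl group on N4. The alkyne joins C5, which carries the hydrogen, to C6, which carries the thiophene ring. Both ends of the chain have to find a carbon: N4 bonds to C5, and N3 bonds to C6. That closes a ring of five atoms, running N4, N1, N3, C6, C5, with the methanesulfonyl group still on N4 and the thiophene ring still on C6. C5 and C6 are joined on both sides of the arrow, and so are N1 and N3.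

What I want from the calculation is plain. How high is the saddle point between these two sides, what is the reaction energy, and how far do both numbers differ from level to level?

The setting, unless another is named: electronic energy, B3LYP-D3(BJ)/def2-SVP, the gas phase, with a barrier measured from the separated molecules. The saddle point and the minima on both sides were optimised at B3LYP-D3(BJ)/def2-SVP, and each other level below is a single point on those geometries. The geometry's own level comes up with a barrier that comes to 14.3 kcal/mol in electronic energy above the separated molecules at B3LYP-D3(BJ)/def2-SVP in the gas phase. For the whole step, the calculation has a -67.3 kcal/mol reaction energy in electronic energy between the separate, relaxed molecules of the two sides at B3LYP-D3(BJ)/def2-SVP in the gas phase.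

Now the next single point: what height comes out? On the same geometries, the calculation arrives at a barrier that comes to 18.1 kcal/mol in electronic energy above the separated molecules at PBE0-D3(BJ)/def2-TZVP//B3LYP-D3(BJ)/def2-SVP in the gas phase. Set against B3LYP-D3(BJ)/def2-SVP, PBE0-D3(BJ)/def2-TZVP//B3LYP-D3(BJ)/def2-SVP raises the barrier, counted from the separated molecules, by 3.8 kcal/mol; both barriers are in electronic energy in the gas phase. The step as a whole carries a -69.1 kcal/mol reaction energy in electronic energy between the separate, relaxed molecules of the two sides at PBE0-D3(BJ)/def2-TZVP//B3LYP-D3(BJ)/def2-SVP in the gas phase.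

One single point remains, with the same two questions. On those geometries, the step shows a barrier that comes to 23.3 kcal/mol in electronic energy above the separated molecules at M06-2X/def2-TZVP//B3LYP-D3(BJ)/def2-SVP in the gas phase. Set against B3LYP-D3(BJ)/def2-SVP, M06-2X/def2-TZVP//B3LYP-D3(BJ)/def2-SVP raises the barrier, counted from the separated molecules, by 9.0 kcal/mol; both barriers are in electronic energy in the gas phase. The step as a whole carries a -62.5 kcal/mol reaction energy in electronic energy between the separate, relaxed molecules of the two sides at M06-2X/def2-TZVP//B3LYP-D3(BJ)/def2-SVP in the gas phase.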